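`CCCc1nnc(-c2oc3nc(C(F)(F)F)ccc3[c:6]2[NH:4][C:3]([CH2:2][CH2:7]C)=[O:5])o1`

Start at the propyl tail. It hangs from an oxadiazole ring, at a carbon between the ring oxygen and one of the ring nitrogens. That ring is joined to the furan half of a fused furopyridine, at the carbon beside the furan oxygen. Follow the other way round the bicycle for a moment: the pyridine nitrogen sits at the fusion carbon that also holds the furan oxygen, and the trifluoromethyl group sits on the next carbon along. Come back to the furan. Directly beside the carbon bearing the oxadiazole lies C6, and C6 carries N4. N4 holds H4 and the carbonyl carbon C3. C3 holds O5 and a propyl chain that starts C2-C7 and ends in a methyl group.

The step is a rotation about the bond from carbon to nitrogen of an N-aryl amide. The axis is C3-N4: the ring carbon C6 and H4 ride on its nitrogen end, and O5 and C2 ride on its carbon end. The energies and geometries stem from a neural network potential, OrbMol v2.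

The drawing leaves several things open. Which group shares the side of O5 at each end of the turn? How do those groups stand at the top? What happens to the length of C3-N4, and to the shape at N4? Do the neighbouring bonds stay still? What does the trip cost?

The side of O5 is held by C6 in the first minimum and by H4 in the second minimum. The torsion angle O5-C3-N4-H4 is about 175° in the first minimum, 62° in the transition structure and about 15° in the second minimum. In the first minimum the torsion angle O5-C3-N4-C6 is about 0°, at the transition state -74°, in the second minimum about 175°. At the saddle point both groups on N4 lean toward O5, one on each face of the carbonyl plane. C3-N4 measures 1.45 Å at the transition state, against 1.37 Å in the first minimum and 1.39 Å in the second minimum. At the saddle point the total of the bond angles around N4 comes to about 345°; it is 359° in the first minimum and 357° in the second minimum. At the saddle point C3-O5 measures 1.20 Å; it is 1.21 Å in the first minimum and 1.21 Å in the second minimum. At the saddle point C3-C2 stands at 1.50 Å; it is 1.52 Å in the first minimum and 1.51 Å in the second minimum.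

Now look beyond the axis, first on the chain end. The group joined through C2-C3 turns as well. The torsion angle C7-C2-C3-O5 reads 1° at the saddle point, against about -35° in the first minimum and about 60° in the second minimum. Then look at the ring end. N4-C6 turns as well on the way.

Now the energies. The scale is gas-phase electronic energy, from the starting form, unless noted. Going forward, the molecule makes a climb of 17.4 kcal/mol in electronic energy to the saddle point and faces a free energy barrier of 18.0 kcal/mol at 298 K and one atmosphere (low modes treated after Grimme). The path began from a single starting conformer. The far end of the walk has a barrier of 9.2 kcal/mol in electronic energy for the way back. The second minimum sits 8.2 kcal/mol above the first in electronic energy. OrbMol v2 imitates ωB97M-V in def2-TZVPD. In free energy at 298 K, end minus start is 9.3 kcal/mol. Just one of the two ways over the top was computed.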